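Look at the reaction as drawn, `[CH2:1]=[O+:8][O-:2].CN(C)C(=O)[C:9](C)=[CH2:5]>>CN(C)C(=O)[C@@:9]1(C)[CH2:1][O:8][O:2][CH2:5]1`, and start with what sits on the reacting atoms. C9 carries a methyl group and the dimethylcarbamoyl group, and it is double-bonded to C5. C5 carries two hydrogens and nothing else, so this end of the alkene is a methylene end. On the other partner, C1 is a methylene carbon as well, double-bonded to O8. You will see that O8 stands in the middle and bears the formal positive charge, while O2 stands at the far end and bears the formal negative charge. So you have a chain of three atoms, C1, O8 and O2, with a carbon at one end and an oxygen at the other, facing the two alkene carbons, C9 and C5.

As drawn, from left to right, this step is a 1,3-dipolar cycloaddition of a carbonyl oxide to an alkene.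

Now read across the arrow. Two bonds form, C1-C9 and O2-C5. C1-O8 drops to a single bond, and C9-C5 drops to a single bond. On the right-hand side the formal charges are gone, and O8 and O2 are joined by a single bond. The product as drawn holds a five-membered ring with two neighbouring oxygens in it. Walk around that ring and you pass C9, C1, O8, O2, C5 and come back to C9, which still carries the methyl group and the dimethylcarbamoyl group. In the calculation the transition state is exo, with the amide carbonyl group s-trans to the C9-C5 double bond.

Two conventions, before you meet any numbers. Here, unless something else is named, an energy here is an electronic energy at B3LYP-D3(BJ)/def2-SVP in the gas phase, and a barrier is counted from the complex of the two partners. Also, by bond order is meant the Wiberg bond order in the IAO basis.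

Now look at the pairs C1 and C9, and O2 and C5: 3% into the stretch of the path in which the bonds change, the electronic energy at B3LYP-D3(BJ)/def2-SVP in the gas phase stands at 1.7 kcal/mol above the complex of the two partners; C1-C9 is 2.74 Å long (bond order 0.07), O2-C5 is 2.57 Å long (0.09).

How high is the barrier? The calculation finds a barrier in electronic energy above the complex of the two partners at B3LYP-D3(BJ)/def2-SVP in the gas phase that comes to 4.0 kcal/mol. Right beside it stands a barrier in electronic energy above the complex of the two partners at ωB97M-V/def2-TZVP//B3LYP-D3(BJ)/def2-SVP in the gas phase that comes to 6.1 kcal/mol.

And where does the transition state lie? The transition state lies at 34% of the stretch of the path in which the bonds change.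

How far have the bond changes come there? Judged by how far the bond changes have come at the transition state, 23% on average (under 40% early, over 60% late), the transition state is early; the per cent of the stretch says where it lies on the way, which is another measure. Along the path the bonds change in one stage.

Return now to C1, C9, O2 and C5: 74% into the stretch of the path in which the bonds change, the electronic energy at B3LYP-D3(BJ)/def2-SVP in the gas phase stands at 14.8 kcal/mol below the complex of the two partners; C1-C9 is 1.89 Å long (bond order 0.74), O2-C5 is 1.85 Å long (0.72).

At 74% of that stretch the path is not yet at its end: the energy there lies 39.2 kcal/mol above the minimum at the product end of the path. The calculation gives a reaction energy of -54.0 kcal/mol in electronic energy between the minima at the two ends of the path at B3LYP-D3(BJ)/def2-SVP in the gas phase.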